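`COC(C)(C)[C:2]#[CH:9].C[BH:7]C>>COC(C)(C)[C:2](=[CH2:9])[B:7](C)C`

`CC(C)(F)[C:2]#[CH:9].C[BH:7]C>>CC(C)(F)[C:2](=[CH2:9])[B:7](C)C`

The pair shown is made of two reactions of a single class: from left to right as drawn, a hydroboration of an alkyne by a free monomeric borane, boron and hydrogen adding to one side over four centres each time.

The methoxy member and the fluoro member start from the same borane: boron B7 carries two methyl groups and the hydrogen H7. That is one of the two molecules on the left-hand side of each reaction. The other is a terminal alkyne, with C9 as the end carbon, C2 as the inner carbon, and a triple bond between them. The right-hand side of each reaction is one molecule, an alkene with a methylene end at C9. The bond changes read the same in both members. C2-B7 and C9-H7 are new on the right-hand side, B7-H7 is gone, and C2-C9 is a double bond there. The one group that differs stands on the carbon joined to C2, which also carries two methyl groups: a methoxy group in the methoxy member, a fluorine atom in the fluoro member. That group is attached to no atom whose bonds change. On both sides of each reaction the atom that joins it to this carbon lies two bonds from C2 and three from C9, and on the right-hand side three from B7.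

The reaction energies compared are electronic ones, from the single level B3LYP-D3(BJ)/def2-SVP; which member has the lower, that is the more negative, reaction energy is said only for differences above 1.0 kcal/mol; the four numbers rest on the structures optimised in the gas phase; either member's reaction energy is a difference between the separate, relaxed molecules of the two sides: right-hand side less left-hand side.

In the gas phase, -52.2 kcal/mol is computed as the reaction energy of the methoxy member, -54.9 kcal/mol as that of the fluoro member; the difference comes to 2.7 kcal/mol, and the lower value belongs to the fluoro member.

The methoxy member has a reaction energy of -50.2 kcal/mol in a conductor-like polarizable continuum model of acetonitrile, the fluoro member one of -52.9 kcal/mol; the fluoro member's reaction energy is the lower of the two, by 2.7 kcal/mol.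

On paper, the fluoro member's reaction forwards and the methoxy member's backwards add up to an exchange, whose energy is the fluoro member's reaction energy less the methoxy member's.

The methoxy member's reaction energy shifts by +2.0 kcal/mol between the gas phase and the conductor-like model of acetonitrile; the fluoro member's shifts by +2.0 kcal/mol: the difference stays at -2.7 kcal/mol, the same to the tenth.

From 50 reactions of this class 75 pairs were formed and counted: a pair's difference changes by a median of 0.2 kcal/mol, against 2.0 kcal/mol for a reaction energy alone, both as sizes; in eight pairs out of ten the change is 0.5 kcal/mol or less; ranking is possible in the gas phase for 50 pairs: in the conductor-like model of acetonitrile the ranking comes out the same in 48, opposite in none, too close to call in 2; this pair was itself counted.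

In the case of one more pair from this class, take the difference as it stands in the gas phase and use that value in the conductor-like model of acetonitrile: eight pairs out of ten stay within 0.5 kcal/mol; of the 50 ranked pairs the ranking survives in 48; single reaction energies are shifted at least twice as much, 2.0 kcal/mol against 0.2 kcal/mol in the median; the accuracy of the continuum model is not what these counts test.

The rule holds exactly here: the difference is the same to the tenth at both settings; in the gas phase as in the conductor-like model of acetonitrile, the lower reaction energy belongs to the fluoro member.

How often such an estimate holds was counted on some computed cases of the class; for further cases it may hold less often.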